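In `C1CC[CH:9]=[N+:1]([O-:4])C1.C[N:2]=[CH2:7]>>C[N:2]1[O:4][N:1]2CCCC[C@H:9]2[CH2:7]1`, C9-C7 forms and O4-N2 forms, and C9-N1 drops to a single bond and C7-N2 drops to a single bond. As drawn, from left to right, this step is a 1,3-dipolar cycloaddition of a nitrone to an imine. This way round is one of two ways in which these two partners could add; calculation alone does not settle which way such partners take in an experiment.

What is the molecule on the left? It is a nitrone built into a six-membered ring of five carbons and one nitrogen. N1 bears the positive formal charge and O4 the negative one, and O4 is bound to N1 alone. C9 carries one hydrogen and one ring methylene group.

What is its partner? It is an open-chain imine. C7 is the methylene end of the imine, and N2 carries a methyl group.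

What stands on the product side? There is one neutral molecule, a fused bicycle in which a five-membered ring shares a bond with a six-membered ring. The ring closed in this step runs from N2 through O4, N1, C9 and C7 back to N2.

What surrounds the reacting atoms in the product? O4 stands between N1 and N2, and neither N1 nor O4 bears a formal charge. N2 is bound to O4, C7 and its methyl group. C7 is a methylene group between N2 and C9. C9 is bound to C7, N1, a ring methylene group and one hydrogen, and it is a stereocentre, drawn with one defined configuration.

The geometries come from B3LYP-D3(BJ)/def2-SVP and stay the same at both levels; the energies are electronic, in the gas phase; a reaction energy is the difference between the separate, relaxed molecules of the two sides. This step's reaction energy reads 0.8 kcal/mol at B3LYP-D3(BJ)/def2-SVP and 7.3 kcal/mol at B3LYP-D3(BJ)/def2-TZVP; the shift is +6.5 kcal/mol. Over 73 counted steps of this class, the shift has a median of +7.7 kcal/mol, eight of ten from +6.9 kcal/mol to +9.6 kcal/mol; not among those counted, this step lies under that span. Given a further step of the class, its reaction energy at B3LYP-D3(BJ)/def2-SVP plus 7.7 kcal/mol stands for the one at B3LYP-D3(BJ)/def2-TZVP, give or take 1.9 kcal/mol, that span's farthest reach from its median; the margin tells how well the one level can stand in for the other in this class, not how accurate either is. For this step the rule yields 0.8 kcal/mol plus 7.7 kcal/mol, that is 8.5 kcal/mol, against 7.3 kcal/mol at B3LYP-D3(BJ)/def2-TZVP; the difference, 1.2 kcal/mol, is inside the margin; since the margin is the span's longer side, a step beyond the end nearer the median can still lie inside it. On the same geometries the more reliable ωB97M-V/def2-TZVP gives this step a reaction energy of -3.2 kcal/mol. Whether the step is uphill or downhill therefore depends on the level.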